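`[Cl:1][C:2][Cl:3].Fc1c(F)c(F)c([C:7]#[C:5]c2ccccc2)c(F)c1F>>Fc1c(F)c(F)c([C:7]2=[C:5](c3ccccc3)[C:2]2([Cl:1])[Cl:3])c(F)c1F`

`[Cl:1][C:2][Cl:3].Fc1ccccc1[C:7]#[C:5]c1ccccc1>>Fc1ccccc1[C:7]1=[C:5](c2ccccc2)[C:2]1([Cl:1])[Cl:3]`

The two reactions shown share their class: either one, taken from left to right as drawn, is an addition of a singlet carbene to an alkyne (a cyclopropene forms).

Both reactions use the same carbene partner, C2 carrying Cl1 and Cl3, and in both the alkyne carbon C5 carries a plain phenyl ring. On the left-hand side of each reaction stand two separate molecules: the carbene, where C2 has two bonds, and the alkyne, with C7 and C5 joined by a triple bond. On the right-hand side stands one molecule, the cyclopropene. Each product holds a three-membered ring with a double bond in it. C2 is now bonded to both alkyne carbons: C2-C7 and C2-C5 are the two new bonds. What is gone is one of the three bonds between C7 and C5, which are joined by a double bond on the right-hand side.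

The one group that changes from member to member stands on C7. In the pentafluorophenyl member it is a benzene ring with fluorine on all five free ring positions. In the 2-fluorophenyl member it is a benzene ring with one fluorine, on the ring carbon next to the one attached to C7, and hydrogen on the other four positions. On both sides of each reaction this ring is bonded directly to C7, an atom whose bonds change. Each fluorine stands on a ring carbon of that group, away from the atoms whose bonds change.

Neither the level nor the medium changes: each number is a reaction energy at B3LYP-D3(BJ)/def2-SVP in the gas phase; a reaction energy is, for both members, the difference between the separate, relaxed molecules of the two sides, left-hand side subtracted from right-hand side; the structures of reactants and products were optimised once, at B3LYP-D3(BJ)/def2-SVP, and their harmonic frequencies come from that level too; a difference of 1.0 kcal/mol or less is too close to call; above that, the lower reaction energy is the more negative or less positive one; each free energy is that of ideal gases at 1 atm and 298.15 K; where two molecules become one, the free motion of two is traded for vibration in one, and the entropy so lost puts the reaction energy in free energy above the electronic one.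

In electronic energy the reaction energy of the pentafluorophenyl member is -75.8 kcal/mol and that of the 2-fluorophenyl member -77.8 kcal/mol; the difference comes to 2.0 kcal/mol, and the lower value belongs to the 2-fluorophenyl member.

Taken in free energy, the reaction energy is -59.8 kcal/mol in the pentafluorophenyl member's case and -61.3 kcal/mol in the 2-fluorophenyl member's; the difference comes to 1.5 kcal/mol, and the lower value belongs to the 2-fluorophenyl member.

On paper, the 2-fluorophenyl member's reaction forwards and the pentafluorophenyl member's backwards add up to an exchange, whose energy is the 2-fluorophenyl member's reaction energy less the pentafluorophenyl member's.

As the kind of energy changes, the pentafluorophenyl member's reaction energy shifts by +16.0 kcal/mol, the 2-fluorophenyl member's by +16.5 kcal/mol; the difference was -2.0 kcal/mol and becomes -1.5 kcal/mol: a change of 0.5 kcal/mol.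

For 249 counted pairs from 147 reactions of the class, one reaction energy shifts by 15.8 kcal/mol and a pair's difference by 0.4 kcal/mol (median sizes); in eight pairs out of ten the difference changes by 0.8 kcal/mol at most; ranking is possible in electronic energy for 101 pairs: in free energy the ranking comes out the same in 63, opposite in none, too close to call in 38; this pair was itself counted for the class.

Given a further pair from this class, the difference in free energy can be put equal to the one in electronic energy, a rule that is off by 0.8 kcal/mol or less eight times out of ten; the lower member stays the lower in 63 of 101 pairs that can be ranked; for a single reaction energy the median shift is 15.8 kcal/mol: at least twice a difference's 0.4 kcal/mol; what is measured is the change of the kind of energy, not the error of the harmonic treatment.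

Carried over unchanged, this pair's difference would be off by 0.5 kcal/mol, within the 0.8 kcal/mol allowed; the ranking is the same both times: the 2-fluorophenyl member lies lower in electronic energy and in free energy.

How often such an estimate holds was counted on some computed cases of the class; for further cases it may hold less often.

B3LYP-D3(BJ)/def2-SVP puts the electronic reaction energies too low: on the same geometries ωB97M-V/def2-TZVP gives -69.9 kcal/mol for the pentafluorophenyl member and -71.8 kcal/mol for the 2-fluorophenyl member.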